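`O=[C:7]([C@H:1]1[CH2:3][CH2:2][CH2:5][CH2:6][O:4]1)O[C@@H](C1C(=O)c2c(c(ccc2O)O)C(=O)C=1)CC=C(C)C`

The rings come first, and then your question of how this ring moves. A six-membered ring holding one oxygen, O4, carries the ester carbonyl carbon C7 on C1, the ring atom next to that oxygen. The ester oxygen leads to a side-chain carbon bearing an alkene chain and a quinone ring, and the quinone ring is fused to a benzene ring with hydroxyl groups. Here is the drawing: `O=[C:7]([C@H:1]1[CH2:3][CH2:2][CH2:5][CH2:6][O:4]1)O[C@@H](C1C(=O)c2c(c(ccc2O)O)C(=O)C=1)CC=C(C)C`

The moving part is the saturated ring itself, C1-C3-C2-C5-C6-O4, and the fused rings stand outside it. No bond forms or breaks: this is a tetrahydropyran ring leaving its chair. The chair is the one in which C7 on C1 is axial. The path starts from this chair, which need not be the lower one. The origin of energies and structures is OrbMol v2, which is a neural network potential.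

The forecaster, given only the drawing and the motion, took the bare saturated ring with one oxygen as a baseline and reasoned that its step cost a little less than in cyclohexane, as the shorter carbon–oxygen bonds and the missing hydrogens on O4 eased the eclipsing at the crest. It then noted that the start was not the best chair, with C7 axial on C1, though it held that the flat carbonyl carbon and the loss of one gauche partner at O4 kept that penalty modest; it was mistaken about that loss, as axial C7 is still gauche to both C2 and C6. Leaving the chair carried C7 outward toward a pseudo-equatorial position, and the forecaster took the released strain to trim both the barrier and the end energy a little against the bare ring. It allowed a small offset of either sign from the ester dipole, whose alignment with O4 changed as the ring turned. The distant quinone and the side chain it treated as bystanders, provided they did not refold, and it settled on a barrier and an end energy slightly under the baseline values.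

Now turn from that reasoning to the calculation. The ring starts as a chair and finishes as a twist-boat. Counting starts at the starting minimum, in gas-phase electronic energy, if nothing else is said. The path crosses a saddle point 7.3 kcal/mol above the start in electronic energy. The path was traced from a single initial conformer. The same crest carries a barrier of 7.0 kcal/mol in free energy at 298 K, low modes after Grimme. The total pucker of the ring reads 0.59 Å at the transition state, against 0.52 Å in the chair and 0.76 Å in the twist-boat. The end lies 3.5 kcal/mol above the start in electronic energy, and in free energy at 298 K, end minus start is 2.9 kcal/mol. The twist-boat sits behind a return barrier of 3.8 kcal/mol in electronic energy. The potential was built to copy ωB97M-V with def2-TZVPD. On the barrier in electronic energy the forecaster named 9.8 kcal/mol, which is 2.5 kcal/mol too high. The guess of 4.7 kcal/mol for end minus start in electronic energy ended up 1.2 kcal/mol too high. This is the first leg of a ring inversion; the way on to the other chair was not computed.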